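Which bonds have to be made in `Fc1ccc([C:1]#[N+:4][O-:3])cc1.[CH:7]#[CH:2]>>Fc1ccc(-[c:1]2[n:4][o:3][cH:2][cH:7]2)cc1`, only C1-C7 and O3-C2, and is any bond lost?

The step drawn here, read from left to right, is a 1,3-dipolar cycloaddition of a nitrile oxide to an alkyne.

Yes, C1-C7 and O3-C2 are the two new bonds: C1-C7 ties the nitrile carbon to one carbon of ethyne, and O3-C2 ties the oxygen to the other. Now look at each molecule. On the left stand two molecules. One is the nitrile oxide `[O-:3][N+:4]#[C:1]c1ccc(F)cc1`, in which C1 is triply bonded to N4. N4 carries a formal positive charge and is bonded to O3, which carries a formal negative charge. C1 also bears a benzene ring with a fluorine atom para to it. The other molecule is ethyne, `[CH:7]#[CH:2]`, with C7 and C2 triply bonded to each other and one hydrogen on each. The right side is a single molecule, the isoxazole `Fc1ccc(-[c:1]2[cH:7][cH:2][o:3][n:4]2)cc1`, a five-membered ring running C1, N4, O3, C2, C7 and back to C1, with no formal charges. No pair of atoms bonded on the left comes apart, so no bond is lost outright. C1-N4 and C7-C2, triple bonds on the left, are ring bonds on the right.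

All energies are electronic energies in the gas phase; by reaction energy is meant the difference between the separate, relaxed molecules of the two sides; the geometries come from B3LYP-D3(BJ)/def2-SVP and stay the same at both levels. At M06-2X/def2-TZVP this step's reaction energy is -81.4 kcal/mol; at ωB97M-V/def2-TZVP it is -85.4 kcal/mol: a shift of -4.0 kcal/mol. For this class (231 counted steps), shifts run from -5.4 kcal/mol to -3.9 kcal/mol in eight cases of ten, with a median of -4.8 kcal/mol; this step is among those counted and lies inside that span. As to a further step of the class, the reaction energy at ωB97M-V/def2-TZVP is estimated as the one at M06-2X/def2-TZVP less 4.8 kcal/mol, usually to within 0.9 kcal/mol, as far as that span reaches from the median; that margin is on the change of level alone. For this step the rule yields -81.4 kcal/mol less 4.8 kcal/mol, that is -86.2 kcal/mol, where ωB97M-V/def2-TZVP gives -85.4 kcal/mol; the two values lie 0.8 kcal/mol apart, inside the margin.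

How often such an estimate holds was counted on some computed cases of the class; for further cases it may hold less often.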